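The forecaster pictured `C[C:1]([C:6]#[CH:5])=[CH2:8].[H][H]>>C[C:1](=[C:6]=[CH2:5])[CH3:8]` as a single cyclic addition of dihydrogen across the two ends of the conjugated chain. Partner A is `[H][H]`, which bears Ha and Hb, and partner B is `[CH:5]#[C:6][C:1](=[CH2:8])C`, which bears C1, C5, C6 and C8. Two bonds form, C8-Ha and C5-Hb, and Ha-Hb breaks. C1-C6 rises to a double bond, C8-C1 drops to a single bond, C5-C6 drops from a triple to a double bond, and the reacting atoms form a ring of six atoms.

How high should the barrier be? The forecaster reasoned that a six-electron cycle would be thermally allowed and that no intermediate would be needed. It reasoned that a very strong and nearly unpolarizable hydrogen-hydrogen bond would make the step costly all the same. The forecaster concluded that the barrier would stand above a weakly bound complex of the two partners.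

Where along the path should the saddle point sit? The forecaster expected the step to release energy, since two carbon-hydrogen bonds would replace one hydrogen-hydrogen bond and one pi bond. It thought the release would be smaller than for a diene going to an alkene. The forecaster concluded that the saddle point should sit roughly midway.

What should that mean for the lengths? The forecaster reasoned that a midway position would leave Ha-Hb stretched. It expected the new carbon-hydrogen bonds to remain clearly longer than in the allene. It also expected C5-Hb to be somewhat shorter at this alkyne carbon than the same kind of bond would be at an alkene carbon.

What do the optimised structures give for the hydrogen pair? The computed path has Ha-Hb at 0.76 Å at the reactant end of the path and Ha-Hb at 0.97 Å at the transition state. The forecast of 1.05 Å for Ha-Hb came out 0.08 Å too long, which counts as a hit.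

And the forming bond at the alkyne carbon? The calculation has C5-Hb at 1.10 Å at the product end of the path and C5-Hb at 1.52 Å at the transition state. The forecast of 1.55 Å for C5-Hb came out 0.03 Å too long, which counts as a hit. C5-Hb at the transition state, 1.52 Å, is shorter than C8-Ha at the alkene end, 1.64 Å.

What do the bonds themselves show? For this question, bond orders are Wiberg bond orders in the IAO basis and charges are IAO charges, at B3LYP-D3(BJ)/def2-SVP. The optimised structure has C8-Ha with a bond order of 0.36 at the transition state, C5-Hb with a bond order of 0.39 and Ha-Hb with a bond order of 0.53. Along the carbon chain the computed values are C5-C6 with a bond order of 2.39, C1-C6 with a bond order of 1.39 and C8-C1 with a bond order of 1.46. C8-Ha has covered 37% of the way to its product bond order, and C5-Hb has covered 41% of the way to its product bond order. Ha-Hb has covered 47% of the way to its product bond order. On average the three forming and breaking bonds stand at 42% of their change in bond order, with a synchronicity of 0.94 at the transition state. At the transition state, C5-Hb and C8-Ha are about equally far along. The blind forecast that the transition state would be central holds: the saddle point is central.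

Which orbital pair lies closer across the two partners? The gap from the HOMO of partner A to the LUMO of partner B at B3LYP-D3(BJ)/def2-SVP, 10.8 eV, is larger than the gap from the HOMO of partner B to the LUMO of partner A at B3LYP-D3(BJ)/def2-SVP, 8.6 eV.

What does reaching the saddle point cost each partner? Barriers are counted from the complex of the two partners; unless something else is named they are given in electronic energy, in the gas phase, at ωB97M-V/def2-TZVP//B3LYP-D3(BJ)/def2-SVP. The electronic distortion energy of partner B at B3LYP-D3(BJ)/def2-SVP in the gas phase, 34.9 kcal/mol, is larger than that of partner A, 11.9 kcal/mol. Set against that stands an electronic interaction energy of -11.4 kcal/mol between the two distorted partners at the transition state at B3LYP-D3(BJ)/def2-SVP in the gas phase.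

How high is the barrier, then? In the calculation, keeping the structures of the saddle point and of the minima on both sides as B3LYP-D3(BJ)/def2-SVP gave them, the barrier in electronic energy above the complex of the two partners in the gas phase is 36.3 kcal/mol at B3LYP-D3(BJ)/def2-SVP, 44.1 kcal/mol at M06-2X/def2-TZVP and 42.2 kcal/mol at ωB97M-V/def2-TZVP. The blind forecast of 42.0 kcal/mol for the barrier in electronic energy above the complex of the two partners at ωB97M-V/def2-TZVP//B3LYP-D3(BJ)/def2-SVP in the gas phase came out 0.2 kcal/mol too low, which counts as a hit.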